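Which bonds have to be made and broken in `CC[C:6](=[CH2:8])[CH:5]=[O:3].C1C[CH:4]=[CH:1]O1>>CC[C:6]1=[CH:5][O:3][C@H:1]2OCC[C@H:4]2[CH2:8]1`: C8-C4 and O3-C1, and what else?

The step drawn here, read from left to right, is a hetero-Diels-Alder reaction of a heterodiene with an alkene.

What are the two molecules? The heterodiene is `[CH2:8]=[C:6]([CH:5]=[O:3])CC`, a chain of the four atoms O3, C5, C6 and C8, with double bonds at C5-O3 and C8-C6. C5 bears one hydrogen, C6 bears an ethyl group, and C8 is a methylene end. The alkene is `[CH:4]1=[CH:1]OCC1`, a ring of five atoms with one oxygen in it, and its double bond is C4-C1.

What sits at the two alkene carbons? C1 bears the ring oxygen and one hydrogen. C4 bears a ring methylene group and one hydrogen.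

What becomes of the double bonds? C8-C6 drops to a single bond, C5-O3 drops to a single bond, and C4-C1 drops to a single bond. C6-C5 rises to a double bond.

What is new in the product? `CC[C:6]1=[CH:5][O:3][C@H:1]2OCC[C@H:4]2[CH2:8]1` has a new ring of six atoms, made up of O3, C5, C6, C8, C4 and C1, which shares C4-C1 with the ring of five. C1 now bears two oxygens, O3 and the ring oxygen, and C4 now bears C8.

One level throughout, B3LYP-D3(BJ)/def2-SVP, gas phase, geometries and harmonic frequencies included; in this class two molecules meet at the saddle point; each barrier is taken from the separated molecules.

Vibrations keep half a quantum each even at absolute zero: the zero-point energy; its change on the way to the saddle point goes into the barrier.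

+1.8 kcal/mol: that is the correction of this step, whose barrier is 13.8 kcal/mol in electronic energy and 15.6 kcal/mol with zero-point energy.

The class is counted over 153 steps: their median correction is +1.7 kcal/mol, and four in five of them fall between +1.4 kcal/mol and +2.0 kcal/mol; the step told here lies inside that range.

With only the electronic barrier of a further step in hand: add 1.7 kcal/mol, keep 0.3 kcal/mol as margin; at least four of five counted steps lay inside.

13.8 kcal/mol plus 1.7 kcal/mol makes 15.5 kcal/mol; computed: 15.6 kcal/mol; the gap, 0.1 kcal/mol, lies inside the margin. This step's electronic barrier is better taken from ωB97M-V/def2-TZVP, which on the same geometries gives 21.2 kcal/mol.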